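Drawn as `C[O:8]/[C:12](CO)=[N:9]\[H].C[C:7]#[CH:13]>>OC[C:12]#[N:9].C[C:7](=[CH2:13])[O:8]C`, the first reaction carries labels on five atoms. In the left-hand reactant, C12 is a carbon with three neighbours: the carbon of a hydroxymethyl group, the methoxy oxygen O8, and the nitrogen N9, to which it is doubly bonded. N9 is an imine nitrogen and holds one hydrogen, H9. O8 joins C12 to a methyl group. The partner is propyne, in which C13 is the terminal alkyne carbon, holding one hydrogen of its own, and C7 is the inner alkyne carbon, holding the methyl group; C7 and C13 share the triple bond. Next stands `C[C:10](=O)[OH:4].[H]/N=[CH:5]/[NH2:1]>>C[C:10](=O)[NH2:1].[H]/N=[CH:5]/[OH:4]`, the second reaction, with labels on four atoms. In acetic acid, C10 is the carboxyl carbon, which bears a methyl group and an unlabelled, doubly bonded oxygen, and O4 is the hydroxyl oxygen on C10, with its hydrogen. In formamidine, C5 is the one carbon of the molecule: it holds a hydrogen, a double bond to an unlabelled nitrogen that carries a hydrogen of its own, and a single bond to N1, the nitrogen of an amino group.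

Now the changes in the first reaction, read atom by atom. H9 moves between the two molecules: N9-H9 breaks and C13-H9 forms. The methoxy group goes the same way, onto propyne: C12-O8 breaks and C7-O8 forms. Propyne receives the two arrivals across its triple bond, H9 at C13 and O8 at C7, and C7-C13 drops to a double bond. The other molecule gives up both, and C12-N9 rises to a triple bond. The end of the reaction shows what was absent at the start: a cyano group on the hydroxymethyl carbon, in hydroxyacetonitrile, and a methoxy-bearing alkene. In the alkene, C7 holds the methyl and the methoxy group, and C13 has become a methylene end with the former H9 beside its original hydrogen. N9 ends with no hydrogen at all. The hydroxymethyl group, the methyl group on O8 and the methyl group of propyne pass through unchanged. At the transition state the reacting atoms form a ring of six atoms; going round, they are N9, H9, C13, C7, O8 and C12, which closes back onto N9.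

The second reaction is an exchange of two groups between two carbons. C10 gives up its hydroxyl group and takes the amino group: C10-O4 breaks and C10-N1 forms. C5 does the reverse: N1-C5 breaks and O4-C5 forms. O4 keeps its hydrogen throughout, and N1 keeps both of its hydrogens. The products are acetamide, in which C10 still bears its methyl group and its doubly bonded oxygen and now holds N1, and a molecule in which C5 still holds its hydrogen and its double bond to nitrogen and now bears the hydroxyl oxygen O4. What is new at the end is an amide group on one side and, on the other, a carbon that carries a hydroxyl group and a double bond to nitrogen. The carbon-oxygen double bond at C10 and the carbon-nitrogen double bond at C5 are drawn the same on both sides of the arrow, and the methyl group is carried along unchanged. At the transition state the reacting atoms form a ring of four atoms: C10, N1, C5 and O4, which closes back onto C10.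

Read side by side, the two drawings have a common outline. In each, two bonds form and two break, and in each an oxygen leaves one carbon for a carbon of the other molecule. They part in much else. The ring of reacting atoms holds six atoms in one and four in the other. One drawing has a carbon-carbon triple bond on the left and a carbon-nitrogen triple bond on the right; in the other, the multiple bonds are drawn as they were. One reaction has nine heavy atoms, the other seven. Nitrogen stays on its carbon in the one and passes to a new carbon in the other. The bonds to hydrogen can be counted straight off the structures. In the first reaction the left-hand reactant has seven and propyne four, and on the right hydroxyacetonitrile has three and the alkene eight. In the second reaction acetic acid and formamidine have four each, and on the right acetamide has five and its partner three.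

With propyne on one side and acetic acid on the other, in the first reaction a hydrogen is among the atoms whose bonds form or break, in the second reaction none is; both start from two molecules and end as two; the two are paired because their electronic barriers lie within 5.0 kcal/mol, their heavy atoms within three, they share no molecule and are not of one class.

The level is ωB97M-V/def2-TZVP on geometries from B3LYP-D3(BJ)/def2-SVP in the gas phase throughout; each barrier is counted from the separated molecules. Zero-point and thermal terms come from a frequency calculation at B3LYP-D3(BJ)/def2-SVP, at 298.15 K. From electronic energy to free energy, the first reaction's barrier in kcal/mol reads 63.4 (electronic energy), 61.8 (zero-point energy added), 61.2 (enthalpy), 73.2 (free energy, harmonic, 1 atm), 71.5 (free energy, low modes after Grimme, 1 M). The barrier of the second reaction, kind by kind, in kcal/mol: 60.0 (electronic energy), 61.0 (with zero-point energy), 59.9 (enthalpy), 73.7 (free energy, harmonic, 1 atm), 71.8 (free energy, low modes after Grimme, 1 M). At 298.15 K a move of the standard state from 1 atm to 1 M takes 1.9 kcal/mol (RT ln 24.46) off both free-energy barriers: two molecules become one saddle point in each reaction. The low modes' treatment after Grimme moves the first reaction's barrier by about +0.3 and the second's by about 0.0 kcal/mol in the last step, apart from the standard state.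

In electronic energy the first reaction's barrier is the higher by 3.4 kcal/mol; in free energy (low modes after Grimme, 1 M) the two lie within 1.0 kcal/mol of each other: the gap has closed to within that mark. Zero-point energy gives -2.6, the step to enthalpy +0.5, the step to free energy -1.8 and the last step +0.2 kcal/mol to the first reaction's barrier less the second's: in sum -3.7 kcal/mol, from +3.4 kcal/mol in electronic energy to -0.3 kcal/mol in free energy (low modes after Grimme, 1 M); a plus raises the first reaction's barrier against the second's. Of the four steps zero-point energy moves the gap most; that step leads in 81 of every 100 pairs of this kind (a hydrogen at the changing bonds in one reaction alone; both from two molecules to two) drawn as this one is, computed alike, in which one step leads at all. With zero-point energy the first reaction's barrier changes by -1.6 and the second reaction's by +1.0 kcal/mol: the lower step, by 2.6 kcal/mol, is the first reaction's.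

N9-H9 sits at the nitrogen end of the imine unit in the left-hand reactant, on the atom that is doubly bonded to C12. Above 2,500 cm-1 the first reaction has eleven modes in the two separate molecules and ten at the saddle point, the second eight and eight; in both the first count equals the number of bonds to hydrogen atoms; N9-H9, the one bond to hydrogen that breaks in the first reaction, stands beside one such mode that is missing at its saddle point; the second reaction has no bond to hydrogen that breaks and keeps every such mode. Taking the stretches of the bonds to hydrogen apart from everything else, the first reaction's zero-point step has -5.0 from the modes above 2,500 cm-1 and +3.4 kcal/mol from all other modes together, the second's -0.6 and +1.6 kcal/mol: the part of the modes above 2,500 cm-1 is the lower in the first reaction, by 4.4 kcal/mol. Propyne takes up a hydrogen in one drawing, acetic acid and formamidine trade groups in the other, and in this pair, as in 88 of 100 of its kind, the lower zero-point step is that of the reaction with a hydrogen among the atoms whose bonds form or break; here every pair of the kind is counted, whichever step leads, and only the two zero-point steps are compared. Stretches of bonds to hydrogen make up the modes above 2,500 cm-1; the first reaction's saddle point has one such stretch fewer than the two separate molecules, that of the bond to hydrogen that breaks, and that stretch's zero-point energy comes off the barrier; of the 4.4 kcal/mol that the modes above 2,500 cm-1 put between the two zero-point steps, all other modes together take back 1.8 kcal/mol.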